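The bonds to be broken in `c1ccc([C@@H:8]2[CH:9]=[C:2](c3ccco3)[CH2:4][N:6]=[N:3]2)cc1>>c1ccc(/[CH:8]=[CH:9]/[C:2](c2ccco2)=[CH2:4])cc1.[N:6]#[N:3]` are C4-N6 and C8-N3, and no new connection between atoms has to be made. The step drawn here, read from left to right, is a retro-Diels-Alder loss of dinitrogen from a 3,6-dihydropyridazine to a diene.

The reactant `[CH:9]1=[C:2](c2ccco2)[CH2:4][N:6]=[N:3][C@@H:8]1c1ccccc1` contains a six-membered ring of four carbons and two nitrogens, running from C8 through C9, C2, C4, N6 and N3 and closing back on C8. The ring holds two double bonds, C2-C9 between carbons and N3-N6 between the nitrogens. These two units are joined on either side by the ring's two saturated carbons, C4 and C8. C8 bears a phenyl group and one hydrogen, is bonded to N3, and is the stereocentre of the molecule. C4 is a methylene carbon bonded to N6. C2 bears a furyl group, attached through the furan carbon next to the oxygen, and carries no hydrogen. C9 bears one hydrogen. Neither nitrogen carries a hydrogen or a substituent. The phenyl group thus stands directly on one of the carbons that loses its nitrogen, and the furyl group stands on the carbon adjacent to the other.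

As C4-N6 and C8-N3 break, the ring opens into two molecules. C4-C2 rises to a double bond, C9-C8 rises to a double bond, C2-C9 drops to a single bond, and N3-N6 rises to a triple bond, which is the dinitrogen `N#N`. The other product, the diene `[CH2:4]=[C:2](/[CH:9]=[CH:8]/c1ccccc1)c1ccco1`, ends in a methylene group at C4, keeps the furyl group on C2, and has its new C8-C9 double bond drawn trans, with the phenyl group on C8, which is no longer a stereocentre.

Gas phase, electronic energies, barriers from the reactant at its lowest located minimum; the geometries come from B3LYP-D3(BJ)/def2-SVP. +1.5 kcal/mol: by so much this step's barrier moves from M06-2X/def2-TZVP, 9.5 kcal/mol, to ωB97M-V/def2-TZVP, 11.0 kcal/mol. For that change the class's median is +1.1 kcal/mol over 326 steps computed alike; eight of ten lie between +0.9 kcal/mol and +1.5 kcal/mol; this step lies at the upper edge of that span. In eight of ten or more of these steps the class's median, added to the barrier at M06-2X/def2-TZVP, gave the barrier at ωB97M-V/def2-TZVP to within 0.4 kcal/mol: on a next step of the class computed alike allow for that much. This step's own sum, 10.6 kcal/mol, misses its barrier at ωB97M-V/def2-TZVP by 0.4 kcal/mol: within the allowance.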